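Read the groups off the drawing, `C[C@H:9]1[S:2][CH:8]=[C:3]1Cl>>C/[CH:9]=[C:3](\Cl)[CH:8]=[S:2]`: you see that C9 carries a methyl group and a hydrogen and is a stereocentre, that C3 next to it carries a chlorine, and that C8 carries a hydrogen. As drawn, from left to right, this step is a four-electron ring opening of a 2H-thiete. What is the molecule on the left? It is a four-membered ring of one sulfur and three carbons, with one carbon-carbon double bond in the ring. And on the right? You have an open chain with a thioaldehyde at one end. Which bond is gone? S2-C9 breaks, and the ring opens there. What is new on the product side? S2-C8 rises to a double bond, C3-C9 rises to a double bond, and C8-C3 drops to a single bond. What becomes of the stereocentre at C9? It is gone, and C9 is now an alkene carbon, with the methyl group and the chlorine drawn cis across C3-C9.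

The comparison is of electronic energies in the gas phase; one set of geometries, optimised at B3LYP-D3(BJ)/def2-SVP, serves both levels; a reaction energy is the difference between the reactant and the product, each at its lowest located minimum. This step's reaction energy reads -3.1 kcal/mol at M06-2X/def2-TZVP and -2.0 kcal/mol at ωB97M-V/def2-TZVP: a shift of +1.1 kcal/mol. Among the 106 steps counted for this class, the median shift is +1.4 kcal/mol, with eight of ten between +0.6 kcal/mol and +2.1 kcal/mol; this step, one of those counted, lies inside that span. With a further step of this class in hand, its reaction energy at M06-2X/def2-TZVP plus 1.4 kcal/mol stands for the one at ωB97M-V/def2-TZVP, allowing 0.8 kcal/mol, as far as that span reaches from the median; it is the shift's spread that the margin measures: how near either level comes to the true value is another matter; the margin, 0.8 kcal/mol, is more than half of the median's 1.4 kcal/mol: the rule tells which way the reaction energy shifts rather than by how much. On this step: -3.1 kcal/mol plus 1.4 kcal/mol gives -1.7 kcal/mol; the calculation at ωB97M-V/def2-TZVP has -2.0 kcal/mol; the two values lie 0.3 kcal/mol apart, inside the margin; if the 1.4 kcal/mol is left out, the gap comes to 1.1 kcal/mol.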